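From the structures one would expect a very reactive dipole with a high-lying filled orbital on its carbanion-like end, though that placement is probably mistaken: in a simple nitrile ylide this orbital is usually largest on the nitrilium carbon. The reaction as drawn is `C[C:1]#[N+:8][CH2-:7].C[C:4]#[C:5]c1c(F)c(F)c(F)c(F)c1F>>C[C:1]1=[N:8][CH2:7][C:5](c2c(F)c(F)c(F)c(F)c2F)=[C:4]1C`. As drawn, from left to right, this step is a 1,3-dipolar cycloaddition of a nitrile ylide to an alkyne. Partner A is `[CH2-:7][N+:8]#[C:1]C`, which bears C1, C7 and N8, and partner B is `C[C:4]#[C:5]c1c(F)c(F)c(F)c(F)c1F`, which bears C4 and C5.

In partner A, C1 carries a methyl group and a triple bond to N8. N8 bears a formal positive charge and is joined to the methylene end C7, which bears a formal negative charge. In partner B, a triple bond joins C4 and C5. C4 carries a methyl group and C5 carries a benzene ring with five fluorine atoms. Two bonds form: C1-C4 and C7-C5. The drawn product, `C[C:1]1=[N:8][CH2:7][C:5](c2c(F)c(F)c(F)c(F)c2F)=[C:4]1C`, holds a five-membered ring with one nitrogen atom. In that product a double bond joins C4 to C5, another joins C1 to N8, and a single bond joins N8 to C7.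

The forecaster reasoned that the fluorinated ring on C5 would withdraw electron density strongly and lower the empty orbital of partner B. The methyl group on C4 was thought to be a mild donor that would polarize the triple bond further. The forecaster concluded that the main interaction would run from the filled orbital of partner A into the empty orbital of partner B. The forecaster therefore expected the strongest bonding at the transition state to develop between C7 and the aryl-bearing C5, taking C7 for the nucleophilic end, which is probably C1, and mistaking C5 for the electrophilic alkyne carbon, which with this electron-withdrawing ring is C4. The forecaster argued that the electron-poor ring would stabilize the vinyl-anion character building up at C5, but this too was mistaken, since attack at C5 would put that character on C4, away from the ring. On those premises the C1-C4 bond, between the supposedly electrophilic nitrilium carbon and the methyl-bearing carbon, was expected to trail and to be the longer of the two forming bonds. With a reactive dipole and a good electronic match, the barrier above the complex should be low. The forecaster inferred that a low barrier and a strongly exothermic ring closure would give an early transition state that resembled the reactants. Both forming bonds should still be long at that point, with the alkyne only slightly bent and the dipole barely deformed.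

The calculation begins with the separate partners and their frontier orbitals. Partner A has the HOMO of partner A at -5.3 eV at B3LYP-D3(BJ)/def2-SVP and the LUMO of partner A at -0.1 eV at B3LYP-D3(BJ)/def2-SVP. Partner B has the HOMO of partner B at -6.8 eV at B3LYP-D3(BJ)/def2-SVP and the LUMO of partner B at -1.6 eV at B3LYP-D3(BJ)/def2-SVP. Across the pair, the gap from the HOMO of partner A to the LUMO of partner B at B3LYP-D3(BJ)/def2-SVP, 3.8 eV, is smaller than the gap from the HOMO of partner B to the LUMO of partner A at B3LYP-D3(BJ)/def2-SVP, 6.7 eV.

The next question is the shape of the path between the two ends of the step. In the calculation, the path runs in one stage. How high that path climbs is the question after that. Barriers are counted from the complex of the two partners; unless something else is named they are given in electronic energy, in the gas phase, at ωB97M-V/def2-TZVP//B3LYP-D3(BJ)/def2-SVP. The computed path has a barrier of 11.0 kcal/mol in electronic energy above the complex of the two partners at ωB97M-V/def2-TZVP//B3LYP-D3(BJ)/def2-SVP in the gas phase. The blind forecast of 7.0 kcal/mol for the barrier in electronic energy above the complex of the two partners at ωB97M-V/def2-TZVP//B3LYP-D3(BJ)/def2-SVP in the gas phase lies 4.0 kcal/mol under the calculated value. The whole step comes with a reaction energy in electronic energy between the minima at the two ends of the path at ωB97M-V/def2-TZVP//B3LYP-D3(BJ)/def2-SVP in the gas phase that comes to -92.6 kcal/mol.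

Attention now turns to the geometry of the saddle point, one forming bond at a time. The optimised structure has a C1-C4 distance of 2.34 Å at the transition state. The forecast of 2.60 Å for C1-C4 is 0.26 Å longer than the calculated value. The second forming bond appears in the same structure with a C7-C5 distance of 2.64 Å. The forecast of 2.28 Å for C7-C5 is 0.36 Å shorter than the calculated value. For comparison, the path ends with a C1-C4 distance of 1.49 Å at the product end of the path and a C7-C5 distance of 1.51 Å.

How far the bonding has come is a separate question from the distances alone. The bond orders are of Wiberg's kind, in the IAO basis and the charges are IAO charges, at B3LYP-D3(BJ)/def2-SVP. Between the partners, the computed structure has C1-C4 with a bond order of 0.23 at the transition state and C7-C5 with a bond order of 0.15. Inside the partners, the same structure has C4-C5 with a bond order of 2.50 and C7-N8 with a bond order of 1.50. As for the flow of electrons, partner A has given up 0.18 e of charge at the transition state, and partner B has taken up 0.18 e of charge at the transition state. Set against the two ends of the path, C1-C4 has made 22% of its change in bond order at the transition state, and C7-C5 has made 15% of its change in bond order. The forecast that C1-C4 would trail C7-C5 and be the longer forming bond does not hold. The two forming bonds have made 18% of their change in bond order on average. Alongside this stands a synchronicity of 0.82 at the transition state. The blind forecast that the transition state would be early holds: the transition state is early.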